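How far along its path does the saddle point of the step `Cl[C:10]([CH:9]=[C:3]=[O:5])=[O:2].[CH:8]#[CH:7]>>Cl[c:10]1[cH:9][c:3](=[O:5])[cH:7][cH:8][o:2]1` lie, and where does this step stand among the steps of its class?

Two new bonds have to be made, O2-C8 and C3-C7, and no bond has to be broken outright; every other change is a change of order in a bond that stays in place. As drawn, from left to right, this step is a [4+2] cycloaddition of an alpha-oxoketene with an alkyne to a 4H-pyran-4-one.

The alpha-oxoketene `Cl[C:10]([CH:9]=[C:3]=[O:5])=[O:2]` offers a chain of four atoms to the new ring: O2, C10, C9 and C3. O2 is the oxygen of a carbonyl group, doubly bonded to C10. C10 carries the chlorine and is singly bonded to C9. C9 carries one hydrogen and is doubly bonded to C3. C3 is the central carbon of the ketene, doubly bonded to O5 as well. The alkyne `[CH:8]#[CH:7]` offers the other two atoms, C7 and C8, joined by a triple bond, each carrying one hydrogen and nothing else.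

The two ends of the chain meet the two ends of the alkyne: the oxygen end O2 is joined to C8, and the carbon end C3 is joined to C7. One new carbon-oxygen bond and one new carbon-carbon bond result.

The product `Cl[c:10]1[cH:9][c:3](=[O:5])[cH:7][cH:8][o:2]1` is a six-membered ring with one ring oxygen. Read round from that oxygen, its atoms are O2, C10, C9, C3, C7 and C8, and C8 closes back onto O2. In the drawn product O2-C10 drops to a single bond, and O2 then has two single bonds, to C10 and to C8. C10-C9 rises to a double bond, and C9-C3 drops to a single bond. The triple bond C8-C7 becomes a double bond. O5-C3 is drawn as a double bond on both sides, and O5 stands outside the ring as the carbonyl oxygen on C3.

As for what the reacting atoms bear: C3, an atom of one new bond, carries the oxygen O5. The chlorine sits on neither new bond; it stays on C10, the neighbour of O2. C7 and C8 carry one hydrogen each.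

Energies are electronic, at B3LYP-D3(BJ)/def2-SVP in the gas phase, counted from the complex of the two partners; how far a bond has come means the share made of its change in Wiberg bond order between the path's two ends. The step has a barrier of 19.9 kcal/mol and a reaction energy of -48.8 kcal/mol. At the saddle point O2-C8 measures 2.21 Å (bond order 0.17) and C3-C7 measures 2.02 Å (bond order 0.38). 26%: so far, on the mean, the two forming bonds have come at the saddle point; over 244 steps of the class, computed alike, the median is 24%, and the middle eight tenths run from 15% to 27%: this step lies at the upper edge of that span, within a point of its end. Of these steps the half with a reaction energy of -58.4 kcal/mol or under has its saddle points at a median of 23%, the other half at 25%: in this class the bonds have come less far at the saddle points of the more downhill steps; this step is of the less downhill half. Its class beside two others computed alike, in the order of their median reaction energies; each gives that median and the median of how far the bonds have come at the saddle points: this step's class, 244 steps: -58.4 kcal/mol, 24%; a transfer of two hydrogens from formic acid to a carbonyl group, drawn as one step, 131 steps: -17.1 kcal/mol, 42%; a four-centre beta-elimination of a 2-substituted ethylsilane, 81 steps: -6.6 kcal/mol, 54%. In 0 of every 100 steps of this step's class the bond that stands in O2-C8's place is further along at the saddle point than the one in C3-C7's, in 67 the other way round; in 33 the two are level or no call can be made; in this step C3-C7 is the further along. Eight of ten or more of the steps of this step's class keep within 9 points of its median; allow for as much on a next step of the class; less far the more downhill that next step is.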